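`C[C:8]1=[CH:6][CH:2]=[C:10](C2CC2)[CH2:4][S:5](=O)(=O)[CH2:7]1`

The bonds to be broken are C4-S5 and C7-S5, and none has to be made between atoms not already joined: `C[C:8]1=[CH:6][CH:2]=[C:10](C2CC2)[CH2:4][S:5](=O)(=O)[CH2:7]1>>C[C:8](/[CH:6]=[CH:2]\[C:10](C1CC1)=[CH2:4])=[CH2:7].O=[S:5]=O`.

The step drawn here, read from left to right, is a cheletropic loss of sulfur dioxide from a 2,7-dihydrothiepine 1,1-dioxide to a hexa-1,3,5-triene whose middle double bond is cis along the chain.

What stands on the left? The reactant `C[C:8]1=[CH:6][CH:2]=[C:10](C2CC2)[CH2:4][S:5](=O)(=O)[CH2:7]1` is a single seven-membered ring of six carbons and one sulfur. S5 carries two oxygens and is joined to C4 and C7. From C4 the ring runs through C10, C2, C6 and C8 to C7, with double bonds at C10-C2 and C6-C8.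

What stands on the right? There are two separate molecules, the open chain `[CH2:7]=[C:8](C)/[CH:6]=[CH:2]\[C:10](=[CH2:4])C1CC1` and sulfur dioxide `O=[S:5]=O`, which is S5 with its two oxygens and no carbon partner. The six-carbon chain has C4 and C7 as its two ends.

What happens to the carbon-carbon bonds along that chain? C4-C10, C2-C6 and C8-C7 each rise to a double bond, and C10-C2 and C6-C8 each drop to a single bond.

What sits on these carbons? C8 carries a methyl group and C10 a cyclopropyl group. C4 and C7 each carry two hydrogens, and C2 and C6 one hydrogen each.

A reaction energy is the difference between the separate, relaxed molecules of the two sides; the comparison is of electronic energies in the gas phase; the two levels differ in how the energy is computed, not in the structures: the geometries are those of B3LYP-D3(BJ)/def2-SVP.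

This step's reaction energy is 24.4 kcal/mol at B3LYP-D3(BJ)/def2-SVP and 29.3 kcal/mol at ωB97M-V/def2-TZVP: a shift of +4.9 kcal/mol.

In this class, with 137 steps counted, the shift has a median of +7.2 kcal/mol, eight of ten from +5.3 kcal/mol to +8.6 kcal/mol; this step is among those counted and lies under that span.

On a further step of the class, the reaction energy at ωB97M-V/def2-TZVP is estimated as the one at B3LYP-D3(BJ)/def2-SVP plus 7.2 kcal/mol; 1.9 kcal/mol is the margin, that span's farthest reach from its median; the margin is on the shift between the two levels alone, not on how accurate either level is.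

Worked on this step, 24.4 kcal/mol plus 7.2 kcal/mol makes 31.6 kcal/mol; at ωB97M-V/def2-TZVP the calculation gives 29.3 kcal/mol; the two values lie 2.3 kcal/mol apart, outside the margin.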